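Which bonds change in this step, and what sits at the reacting atoms?

Let us start with the groups on the reacting atoms, and read them from the drawing: `C/[N:3]=[CH:4]/[CH:1]=[C:5](/c1ccco1)[O:9][SiH:6](C)C>>C[N:3](/[CH:4]=[CH:1]\[C:5](c1ccco1)=[O:9])[SiH:6](C)C`.

As drawn, from left to right, this step is a 1,5-shift of a silyl group from oxygen to nitrogen.

The reactant carries its silyl group on O9, at one end of an open chain that runs N3, C4, C1, C5, O9, with double bonds at N3-C4 and C1-C5. The silicon atom, Si6, bears two methyl groups and one hydrogen. N3, at the other end of the chain, bears a methyl group. C5, next to O9, bears a furan ring, joined through the ring carbon beside the ring oxygen.

The product has the same atoms, so it is an isomer of the reactant, and there is one molecule on each side of the arrow. It is an open-chain ketone whose carbonyl carbon is C5, and its nitrogen is a silylated amine nitrogen at the far side of a carbon-carbon double bond.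

On the product side N3-Si6 is the new bond, and O9-Si6 is gone. N3-C4 drops to a single bond, and C4-C1 rises to a double bond. C1-C5 drops to a single bond, and C5-O9 rises to a double bond.

A single level serves throughout, B3LYP-D3(BJ)/def2-SVP in the gas phase, for geometries and harmonic frequencies too; each reaction energy is the difference between the reactant and the product, each at its lowest located minimum: what the product side has, less what the reactant side has; throughout this class one molecule becomes another; 298.15 K, every species an ideal gas at 1 atm. For this step the calculation gives a reaction energy of 0.7 kcal/mol in electronic energy and of 0.9 kcal/mol in free energy: its correction is +0.2 kcal/mol. The correction splits into +0.5 kcal/mol from zero-point energy and thermal enthalpy and -0.3 kcal/mol from the entropy term. Whatever the class, over 14,077 computed steps in which one molecule becomes another, the largest with 26 non-hydrogen atoms, around a median of 0.0 kcal/mol, four in five of the corrections lie from -1.7 kcal/mol to +2.8 kcal/mol; where no class is known, nothing is added to the electronic reaction energy; keep a margin of 2.8 kcal/mol. Within the class, over 66 counted steps, the correction has its median at +1.4 kcal/mol; +0.3 kcal/mol to +2.5 kcal/mol holds four of five; this step's own correction lies under that range. With the class known, add 1.4 kcal/mol to a further step's electronic reaction energy to get the one in free energy, with a margin of 1.1 kcal/mol, as far as that range reaches from the median; it is the correction's spread that the margin measures: how accurate the reaction energy is at this level is another matter. On this step the coarser rule adds nothing: 0.7 kcal/mol against 0.9 kcal/mol computed, 0.2 kcal/mol apart, inside the coarser rule's margin of 2.8 kcal/mol. With the class's median instead, 0.7 kcal/mol plus 1.4 kcal/mol makes 2.1 kcal/mol, 1.2 kcal/mol away from the computed 0.9 kcal/mol, outside the class's margin of 1.1 kcal/mol; the nearer estimate is the coarser one.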